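The starting molecule is `C[C:9](C)=[C:2](N)[C:3](=[O:1])[OH:4]`. C9 carries two methyl groups and is doubly bonded to C2. C2 bears an amino group and the carboxylic acid carbon C3. C3 holds the carbonyl oxygen O1 and the hydroxyl oxygen O4.

The product is `C[C:9](C)([OH:4])[C:2](N)=[C:3]=[O:1]`. Here O4, still carrying its hydrogen, sits on C9, and C3 is left with two neighbours, C2 and O1, each drawn with a double bond. The hydroxyl group has moved from one end of a three-carbon chain to the other.

Read bond by bond, C9-O4 forms and C3-O4 breaks. C2-C9 drops to a single bond, and C3-C2 rises to a double bond. The atoms O4, C3, C2 and C9 make up the ring of four atoms through which the transfer runs.

Three things are open. Where do the atoms stand at the start of the stretch in which the bonds change, and what is the energy there? Where do they stand near the top? Does O4 let go of C3 and take hold of C9 in one motion, or one after the other?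

Two conventions are needed for the walk along the path. For the energies, barriers are counted from the minimum at the reactant end of the path; unless something else is named they are given in electronic energy, in the gas phase, at B3LYP-D3(BJ)/def2-SVP. For the bonds, bond orders are Wiberg bond orders in the IAO basis.

At the reactant end of the stretch the thing to look at is the distance from O4 to each of its two carbon partners. The calculation gives this much: 1% into the stretch of the path in which the bonds change, the electronic energy at B3LYP-D3(BJ)/def2-SVP in the gas phase stands at 38.7 kcal/mol above the minimum at the reactant end of the path; C9-O4 is 2.50 Å long (bond order 0.01), C3-O4 is 1.39 Å long (0.97).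

Next, look at the same two distances in the middle of the stretch, where O4 lies between C3 and C9. According to the calculation, 50% into that stretch the energy stands at 69.1 kcal/mol; C9-O4 is 1.95 Å long (bond order 0.41), C3-O4 is 1.63 Å long (0.62).

How high is the top of the path? The calculation gives a barrier of 69.2 kcal/mol in electronic energy above the minimum at the reactant end of the path at B3LYP-D3(BJ)/def2-SVP in the gas phase. With the energy taken again on the same geometries, it gives a barrier of 68.7 kcal/mol in electronic energy above the minimum at the reactant end of the path at ωB97M-V/def2-TZVP//B3LYP-D3(BJ)/def2-SVP in the gas phase.

Where on the stretch does that top lie? In the calculation, the transition state lies at 51% of the stretch of the path in which the bonds change.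

What remains is the sequence of the two bonds to O4. The calculation finds that along the path C9-O4 and C3-O4 change together.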